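Here is today's case: `O=[C:1]1[CH2:4][CH:7]=[C:9](c2ncco2)[CH2:3][O:5]1>>O=[C:1]=[O:5].c1coc([C:9]([CH:7]=[CH2:4])=[CH2:3])n1`. As drawn, from left to right, this step is a retro-hetero-Diels-Alder loss of carbon dioxide from a 3,6-dihydro-2-pyranone to a diene. Start with what you can read off the drawing. What is the reactant? It is a six-membered ring of five carbons and one oxygen, with C1 as the carbonyl carbon of a cyclic ester and O5 as its ring oxygen. What sits next to these two atoms? C1 is joined to C4, a methylene carbon, and O5 is joined to C3, also a methylene carbon. C3 is bonded to C9, which bears an oxazole ring through the ring carbon between its nitrogen and oxygen. C9 is double-bonded to C7, which carries one hydrogen and links to C4. Which bonds must change? Two bonds break: C4-C1 and C3-O5. O5-C1 rises to a double bond, and C1, O5 and the carbonyl oxygen make up carbon dioxide. C4-C7 and C9-C3 each rise to a double bond, while C7-C9 drops to a single bond. The diene has methylene ends at C4 and C3, with the oxazole ring on its inner carbon C9. The barriers told here are electronic energies, all at B3LYP-D3(BJ)/def2-SVP; the zero of every barrier is the reactant at its lowest located minimum; the structures are the gas-phase ones throughout, and a solvent model is laid on them in single-point calculations. For this step the calculation gives a barrier of 42.0 kcal/mol in the gas phase and of 40.8 kcal/mol in a conductor-like polarizable continuum model of acetonitrile, a shift of -1.2 kcal/mol with the change of medium. Across the 493 steps counted in this class, the shifts centre on a median of -2.4 kcal/mol, with eight of ten inside -4.2 kcal/mol to -0.8 kcal/mol; this step, itself counted, lies within that span. As for a further step of this class, the barrier in the gas phase less 2.4 kcal/mol serves as the estimate of the one in the conductor-like model of acetonitrile; the margin on that is 1.8 kcal/mol, the span's greatest distance from the median; the margin is on the shift alone, not on how true the continuum model is; more than half of the median shift is margin here (1.8 kcal/mol of 2.4 kcal/mol): the direction carries to a further step, the size much less so. On the present step 42.0 kcal/mol less 2.4 kcal/mol comes out at 39.6 kcal/mol; computed in the conductor-like model of acetonitrile, the barrier is 40.8 kcal/mol; the two lie 1.2 kcal/mol apart, inside the margin; with nothing taken off the gap would be the same, 1.2 kcal/mol.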